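`Br[c:5]1o[cH:1][cH:4][cH:8]1.C1COC([CH:6]=[O:9])O1`

What does exchanging the 1,3-dioxolan-2-yl group on C6 for a difluoromethyl group do to the addition of an aldehyde across a furan that carries bromine?

The ring of six reacting atoms runs C5, C8, C4, C1, O9, C6 in `Br[c:5]1o[cH:1][cH:4][cH:8]1.C1COC([CH:6]=[O:9])O1>>Br[C@@:5]12O[C@@H:1]([CH:4]=[CH:8]1)[O:9][C@H:6]2C1OCCO1`. In the furan, C5 carries the bromine and C1 carries a hydrogen, and both carbons are bonded to the ring oxygen. C6 and O9 are the carbon and the oxygen of the aldehyde. Two bonds form, C5-C6 and C1-O9, and the furan oxygen then bridges C5 and C1. Around the ring, C6-O9 drops to a single bond, C5-C8 and C4-C1 each drop to a single bond, and C8-C4 rises to a double bond.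

The furan `Brc1ccco1` is common to both members. The aldehyde is `[O:9]=[CH:6]C1OCCO1` in the 1,3-dioxolan-2-yl member and `[O:9]=[CH:6]C(F)F` in the difluoromethyl member. The group that varies stands directly on C6, an atom that gains a bond, and O9, its neighbour, is the end of the other new bond. In one member the carbon attached to C6 bears two oxygens of a five-membered ring; in the other it bears two fluorines.

How high is the barrier with each group? What follows is electronic energy at ωB97M-V/def2-TZVP on geometries from B3LYP-D3(BJ)/def2-SVP in the gas phase, with each barrier counted from the separated molecules, wherever nothing else is named. In the calculation, from the difluoromethyl member to the 1,3-dioxolan-2-yl member the barrier in electronic energy above the separated molecules at ωB97M-V/def2-TZVP//B3LYP-D3(BJ)/def2-SVP in the gas phase goes up by 1.9 kcal/mol, from 18.4 kcal/mol to 20.3 kcal/mol.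

Now the transition states. Bond orders are Wiberg bond orders in the IAO basis, at B3LYP-D3(BJ)/def2-SVP. The bond on the atom that carries the group is C5-C6, and the bond to look at next is C1-O9. How far has each come in the two members, and how evenly do they change? The two members are about the same in the mean share of their change in bond order that the two forming bonds have made, the share of its change in bond order that C5-C6 has made, the share of its change in bond order that C1-O9 has made and the synchronicity, all at the transition state. Set the two forming bonds against each other inside one structure, and C5-C6 is further along than C1-O9 at the transition state of the 1,3-dioxolan-2-yl member.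

Where on the path does the saddle point lie in each member? The transition state is central in both members.

Where does the step end? The products are `Br[C@@:5]12[CH:8]=[CH:4][C@@H:1]([O:9][C@H:6]1C1OCCO1)O2` and `FC(F)[C@@H:6]1[O:9][C@@H:1]2[CH:4]=[CH:8][C@@:5]1(Br)O2`, each with the bromine on C5. The 1,3-dioxolan-2-yl member comes to a reaction energy for the 1,3-dioxolan-2-yl member of -4.0 kcal/mol in electronic energy between the separate, relaxed molecules of the two sides at ωB97M-V/def2-TZVP//B3LYP-D3(BJ)/def2-SVP in the gas phase. The difluoromethyl member shows a reaction energy for the difluoromethyl member of -5.0 kcal/mol in electronic energy between the separate, relaxed molecules of the two sides at ωB97M-V/def2-TZVP//B3LYP-D3(BJ)/def2-SVP in the gas phase.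

Finally, the barrier in electronic energy above the separated molecules at B3LYP-D3(BJ)/def2-SVP in the gas phase for the 1,3-dioxolan-2-yl member, 18.1 kcal/mol, is higher than that for the difluoromethyl member, 16.4 kcal/mol.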